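I start with the two molecules as drawn. The first is `N[CH:8]=[O:7]`. C8 carries an amino group and a hydrogen, and it is double-bonded to O7. The second is `C[O:2][N+:5]#[C-:4]`. O2 carries a methyl group and is bonded to N5. N5 has a formal positive charge and a triple bond to C4. C4 is terminal and has a formal negative charge.

Now the product, `C[O:2][CH:8](N)[O:7][C:4]#[N:5]`. I compare it atom by atom. O7 is now attached to C4, so O7-C4 forms. O2 is now attached to C8, so C8-O2 forms. O2 is detached from N5, so O2-N5 breaks. C8-O7 drops to a single bond. C4 and N5 stay triple-bonded, and both formal charges are gone. C8 ends with four single bonds: to hydrogen, to the amino group, to O2 and to O7.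

I trace the reacting atoms at the saddle point. O7 to C4, C4 to N5, N5 to O2, O2 to C8, C8 back to O7. That is a ring of five atoms.

So the methoxy oxygen moves from N5 to C8 while the carbonyl oxygen takes C4. How high is the barrier for this? I need a convention before I take any energy: the level is B3LYP-D3(BJ)/def2-SVP in the gas phase and the energies are given in electronic energy, unless something else is named; a barrier is counted from the separated molecules. All structures on the path were optimised there, and every other level is a single point on them.

For the climb from the two reactants, the optimised structures yield a barrier in electronic energy above the separated molecules at B3LYP-D3(BJ)/def2-SVP in the gas phase that comes to 26.0 kcal/mol.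

How much does this number move when the level changes? I go through the levels one by one, beginning next door. The single points there yield a barrier in electronic energy above the separated molecules at B3LYP/def2-SVP//B3LYP-D3(BJ)/def2-SVP in the gas phase that comes to 30.2 kcal/mol. As a shift, going from B3LYP-D3(BJ)/def2-SVP to B3LYP/def2-SVP//B3LYP-D3(BJ)/def2-SVP, in electronic energy in the gas phase, raises the barrier, counted from the separated molecules, by 4.3 kcal/mol.

Next I change both the method and the basis set. I now find a barrier in electronic energy above the separated molecules at M06-2X/def2-TZVP//B3LYP-D3(BJ)/def2-SVP in the gas phase that comes to 31.4 kcal/mol. Against the starting value, going from B3LYP-D3(BJ)/def2-SVP to M06-2X/def2-TZVP//B3LYP-D3(BJ)/def2-SVP, in electronic energy in the gas phase, raises the barrier, counted from the separated molecules, by 5.5 kcal/mol.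

One level remains, with that same basis set. Here I read a barrier in electronic energy above the separated molecules at ωB97M-V/def2-TZVP//B3LYP-D3(BJ)/def2-SVP in the gas phase that comes to 27.9 kcal/mol. Measured against the geometry's own level, going from B3LYP-D3(BJ)/def2-SVP to ωB97M-V/def2-TZVP//B3LYP-D3(BJ)/def2-SVP, in electronic energy in the gas phase, raises the barrier, counted from the separated molecules, by 1.9 kcal/mol.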